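`c1ccc([C:7]([CH:5]=[C:4]=[O:9])=[O:8])cc1.C[C:2]#[CH:10]`

Two bonds have to be made, O8-C10 and C4-C2, and we write them into the reaction as drawn: `c1ccc([C:7]([CH:5]=[C:4]=[O:9])=[O:8])cc1.C[C:2]#[CH:10]>>C[c:2]1[c:4](=[O:9])[cH:5][c:7](-c2ccccc2)[o:8][cH:10]1`. As drawn, from left to right, this step is a [4+2] cycloaddition of an alpha-oxoketene with an alkyne to a 4H-pyran-4-one.

Let us read the left side of the board. O8 is the carbonyl oxygen on C7, and C7 also carries the phenyl ring. C7 is joined to C5, and C5 to C4, the central carbon of the ketene unit, which ends in O9. In the alkyne, C2 carries the methyl group and C10 the terminal hydrogen. With O8-C10 and C4-C2 in place, a ring closes through O8, C7, C5, C4, C2 and C10. Nothing on the drawing breaks outright; the change lies in the bond orders. O8-C7 drops to a single bond, C5-C4 drops to a single bond, C2-C10 drops from a triple to a double bond, and C7-C5 rises to a double bond.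

How high is the saddle point between these two ends? And when we say the barrier, which number do we mean, and counted from where?

We fix our terms: barriers are counted from the separated molecules; unless something else is named they are given in electronic energy, in the gas phase, at ωB97M-V/def2-TZVP//B3LYP-D3(BJ)/def2-SVP. The calculation gives a 24.8 kcal/mol barrier in electronic energy above the separated molecules at ωB97M-V/def2-TZVP//B3LYP-D3(BJ)/def2-SVP in the gas phase.

Now we walk through the kinds of energy for this same saddle point. Zero-point energy comes in, and we write down a 26.1 kcal/mol barrier in electronic energy with zero-point energy above the separated molecules at ωB97M-V/def2-TZVP//B3LYP-D3(BJ)/def2-SVP in the gas phase. The enthalpy of activation is the difference in enthalpy between the saddle point and the starting molecules, with the vibrational, rotational and translational heat included. Our saddle point carries a 25.5 kcal/mol barrier in enthalpy above the separated molecules at ωB97M-V/def2-TZVP//B3LYP-D3(BJ)/def2-SVP in the gas phase. Free energy is the next entry on the board, and the harmonic treatment brings a 37.6 kcal/mol barrier in free energy (harmonic, 1 atm) above the separated molecules at ωB97M-V/def2-TZVP//B3LYP-D3(BJ)/def2-SVP in the gas phase. With the low modes treated after Grimme we have a 38.0 kcal/mol barrier in free energy (low modes after Grimme, 1 atm) above the separated molecules at ωB97M-V/def2-TZVP//B3LYP-D3(BJ)/def2-SVP in the gas phase. We then change the standard state, and the board carries a 36.1 kcal/mol barrier in free energy (low modes after Grimme, 1 M) above the separated molecules at ωB97M-V/def2-TZVP//B3LYP-D3(BJ)/def2-SVP in the gas phase.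

From where are we counting? All of these figures start at the separated molecules. The two partners also form a complex, the minimum at the reactant end of the path. That second zero brings us a 27.9 kcal/mol barrier in electronic energy above the complex of the two partners at ωB97M-V/def2-TZVP//B3LYP-D3(BJ)/def2-SVP in the gas phase. On the free-energy side the same zero carries a 31.0 kcal/mol barrier in free energy (low modes after Grimme, 1 M) above the complex of the two partners at ωB97M-V/def2-TZVP//B3LYP-D3(BJ)/def2-SVP in the gas phase.

How far apart do the two zeros lie? Counted from the complex of the two partners the barrier in electronic energy at B3LYP-D3(BJ)/def2-SVP in the gas phase is 5.0 kcal/mol higher than counted from the separated molecules. Keep basis-set superposition in mind: with a double-zeta basis, partners that sit close use each other's basis functions, so the complex and the saddle point both come out a few kcal/mol too low relative to the separated molecules.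

Where does the step lead? The path has a -57.6 kcal/mol reaction energy in electronic energy between the minima at the two ends of the path at B3LYP-D3(BJ)/def2-SVP in the gas phase. The step has a -52.4 kcal/mol reaction energy in electronic energy between the minima at the two ends of the path at ωB97M-V/def2-TZVP//B3LYP-D3(BJ)/def2-SVP in the gas phase.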